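What do the two reactants of `CC(C)(C)[N+:6](=[CH2:8])[O-:4].C[C:3]#[CH:2]>>CC(C)(C)[N:6]1[CH2:8][C:3](C)=[CH:2][O:4]1` become, bond by bond? As drawn, from left to right, this step is a 1,3-dipolar cycloaddition of a nitrone to an alkyne. A tert-butyl group sits on N6 of the nitrone `[CH2:8]=[N+:6]([O-:4])C(C)(C)C`, next to the two reacting ends of that molecule: O4, which has a formal negative charge, and C8, a methylene end joined to N6 by a double bond. N6 has the formal positive charge. The alkyne is propyne, `[CH:2]#[C:3]C`: C2 is its terminal carbon and bears one hydrogen, C3 bears the methyl group, and a triple bond joins the two. The product is `C[C:3]1=[CH:2][O:4][N:6](C(C)(C)C)[CH2:8]1`, a dihydroisoxazole. Two bonds form: C8-C3 joins the methylene end to the methyl-bearing alkyne carbon, and O4-C2 joins the oxygen to the hydrogen-bearing one. These new bonds close a ring of five atoms: N6, C8, C3, C2 and O4. No pair of atoms loses its bond outright: C8-N6 drops to a single bond, and C3-C2 drops to a double bond, the one double bond of the ring. In the product N6 has three single bonds, to O4, C8 and the tert-butyl carbon, and the formal charges are gone. The comparison is of electronic energies in the gas phase; the two levels differ in how the energy is computed, not in the structures: the geometries are those of B3LYP-D3(BJ)/def2-SVP; reaction energies are differences between the separate, relaxed molecules of the two sides. This step's reaction energy reads -44.7 kcal/mol at M06-2X/def2-TZVP and -47.1 kcal/mol at ωB97M-V/def2-TZVP: the reaction energy shifts by -2.4 kcal/mol. Over 416 counted steps of this class, the median shift is -2.8 kcal/mol, with eight of ten between -3.7 kcal/mol and -1.9 kcal/mol; this step, one of those counted, lies inside that span. Given a further step of the class, the reaction energy at ωB97M-V/def2-TZVP is estimated as the one at M06-2X/def2-TZVP less 2.8 kcal/mol, allowing 0.9 kcal/mol, that span's farthest reach from its median; the margin is on the shift between the two levels alone, not on how accurate either level is. For this step the rule yields -44.7 kcal/mol less 2.8 kcal/mol, that is -47.5 kcal/mol; at ωB97M-V/def2-TZVP the calculation gives -47.1 kcal/mol; the difference, 0.4 kcal/mol, is inside the margin.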